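In `C#C[C@H:5](C)[C:1]#[N:9]>>C#C[C@H:5](C)[N+:9]#[C-:1]`, C5 is a saturated carbon bearing one hydrogen, a methyl group, an ethynyl group and a cyano group, and these four different groups make it a stereocentre. The cyano group's carbon is C1 and its nitrogen is N9. In this step, as in every member of its class, a carbon-nitrogen bond forms and a carbon-carbon bond breaks; the members are steps that start from one molecule, all from two public data sets and recomputed here. Of a structure only the changing bonds, and which of them have an atom in common, decide on membership; 10 non-hydrogen atoms is the largest member's size.

Which atom of the cyano group holds C5 in the reactant? The link runs through C1, which makes this molecule a nitrile. N9 is the terminal atom, bonded to C1 alone by a triple bond. The inner carbon of the ethynyl group is a direct neighbour of C5, as is the methyl carbon.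

Which bonds change? C5-C1 breaks and C5-N9 forms. Just three atoms carry these changes, and C5 is the atom that the two bonds have in common. The reactant and the product are isomers, one molecule on each side of the arrow.

What is new in the product? The new bond C5-N9 makes it an isocyanide. N9 now bears a formal positive charge and C1, now the terminal atom, a formal negative charge.

On geometries from B3LYP-D3(BJ)/def2-SVP throughout: electronic energies in the gas phase, with barriers from the minimum at the reactant end of the path.

This step's barrier reads 62.2 kcal/mol at B3LYP/def2-SVP and 61.8 kcal/mol at B3LYP-D3(BJ)/def2-SVP, a move by -0.4 kcal/mol. The class's own record, 297 steps computed alike: a median move of -0.3 kcal/mol, eight of ten from -1.0 kcal/mol to +0.4 kcal/mol: this step lies inside that span. A small median move, -0.3 kcal/mol: the allowance is what to mind; what carries over to a next step computed alike is the barrier at B3LYP/def2-SVP plus the class's median, with an allowance of 0.7 kcal/mol, as an estimate of the barrier at B3LYP-D3(BJ)/def2-SVP: of the steps counted, eight of ten or more bear that out. With nothing added this step's barriers at B3LYP/def2-SVP and at B3LYP-D3(BJ)/def2-SVP lie 0.4 kcal/mol apart; with the median added the sum reads 61.9 kcal/mol and misses by 0.1 kcal/mol: within the allowance. This step is one of the 297 steps counted.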